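Only the drawing can be checked by eye, and it comes first: `[CH2:4]=[O+:2][O-:7].C[C:3](c1ccccc1)=[CH2:9]>>C[C@:3]1(c2ccccc2)[CH2:4][O:2][O:7][CH2:9]1`. Look at what sits on each reacting atom. C3 carries a methyl group and a phenyl ring, and it is doubly bonded to C9, a bare methylene end with no substituent. In the other partner C4 is also a methylene carbon, doubly bonded to O2. O2 is the middle atom of the three and bears the formal positive charge; O7, the terminal oxygen bonded to O2, bears the formal negative charge. Each end of the three-atom unit meets one end of the alkene: C4 meets C3, and O7 meets C9.

As drawn, from left to right, this step is a 1,3-dipolar cycloaddition of a carbonyl oxide to an alkene.

Count the changes as drawn, and take none on trust. Two bonds form, C4-C3 and O7-C9. C4-O2 drops to a single bond, and C3-C9 drops to a single bond as well. The product holds a five-membered ring with two adjacent oxygens. In it C3 still bears the methyl group and the phenyl ring, and it is now bonded to both C4 and C9.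

The drawing stops there, and a sceptic asks for numbers. The path in question runs through the exo transition state. For all that comes, barriers are counted from the complex of the two partners; unless something else is named they are given in electronic energy, in the gas phase, at B3LYP-D3(BJ)/def2-SVP. In the same way, by bond order is meant the Wiberg bond order in the IAO basis.

How far apart do C4 and C3 stand, and O7 and C9? At 1% of the stretch of the path in which the bonds change the electronic energy at B3LYP-D3(BJ)/def2-SVP in the gas phase is 0.7 kcal/mol above the complex of the two partners, with C4-C3 at 2.74 Å (bond order 0.07), O7-C9 at 2.64 Å (0.08).

Hold on to those four atoms, C4, C3, O7 and C9; they carry the argument from here on.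

How high is the barrier? The climb comes out as a barrier in electronic energy above the complex of the two partners at B3LYP-D3(BJ)/def2-SVP in the gas phase that comes to 1.9 kcal/mol. Beside it stands a barrier in electronic energy above the complex of the two partners at ωB97M-V/def2-TZVP//B3LYP-D3(BJ)/def2-SVP in the gas phase that comes to 3.6 kcal/mol.

Where does the transition state lie? The transition state lies at 30% of the stretch of the path in which the bonds change.

And how far have the two forming bonds come at that point? The two forming bonds have made 20% of their change in bond order at the transition state, on average: by that measure (under 40% early, over 60% late) it is early; where it lies on the way, in per cent of the stretch, is another measure. Along the path the bonds change in one stage.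

How do C4-C3 and O7-C9 stand at the other extreme of the stretch? At 99% of the stretch of the path in which the bonds change the electronic energy at B3LYP-D3(BJ)/def2-SVP in the gas phase is 46.4 kcal/mol below the complex of the two partners, with C4-C3 at 1.62 Å (bond order 0.91), O7-C9 at 1.55 Å (0.90).

Yet the point at 99% of that stretch is not the path's end: its energy stands 8.6 kcal/mol above the minimum at the product end of the path. The calculation finds a -55.0 kcal/mol reaction energy in electronic energy between the minima at the two ends of the path at B3LYP-D3(BJ)/def2-SVP in the gas phase. Endo and exo go by the alkene's methyl group here, and not by its aryl group.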